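Let us start where the forecaster started, with the drawn step itself on the board: `C[N:3]1[C:4](=[O:6])[C:7](=O)[C:1](Cl)=[C:5]1C(=O)C(F)(F)F>>C/[N:3]=[C:5](\C(=O)C(F)(F)F)[C:1](Cl)=[C:7]=O.[C-:4]#[O+:6]`.

As drawn, from left to right, this step is a loss of carbon monoxide from a pyrrole-2,3-dione to an imidoylketene.

The forecaster thought first of the departing carbonyl, and it pictured the two ring bonds to C4 breaking in one motion with unequal progress. Before we follow that thought, let us read the drawing together. The ring of the reactant has five atoms. A methyl group stands on N3, the chlorine on C1 and the trifluoroacetyl group on C5, while C4 and C7 each carry a carbonyl oxygen. On the right, N3-C4 and C4-C7 are gone, N3-C5 rises to a double bond, C1-C5 drops to a single bond, C7-C1 rises to a double bond in the ketene, and C4-O6 rises to a triple bond in carbon monoxide.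

Now the forecaster's case for the two breaking bonds. The forecaster reasoned that N3-C4 was an amide-type bond and would resist stretching. It judged C4-C7 to be weakened by the repulsion of two electron-poor carbonyl carbons, and it reasoned that this bond should give way first. One would then expect a saddle point with C4-C7 very long and N3-C4 stretched only modestly.

The energy came next in that reasoning. The forecaster expected the release of carbon monoxide to leave the step mildly uphill or roughly thermoneutral. It concluded that the transition state should sit around the middle of the path. The forecaster assumed that strong heating would be needed here, and it inferred a barrier of matching height. It expected the trifluoroacetyl group and the chlorine to stabilise the developing framework and to bring that barrier down somewhat.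

Let us turn to the calculation and take the two breaking bonds one at a time. The reactant has an N3-C4 distance of 1.39 Å at the reactant end of the path and a C4-C7 distance of 1.56 Å.

On the first of these, the optimised saddle point brings us to an N3-C4 distance of 2.19 Å at the transition state. The forecast of 1.72 Å for N3-C4 came out 0.47 Å too short.

Now the carbon-carbon bond, where the calculation has a C4-C7 distance of 2.26 Å. The forecast of 2.15 Å for C4-C7 came out 0.11 Å too short, which counts as a hit.

The motion that carries the structure over the saddle shows up as a single imaginary frequency of 170i cm-1. Of the stretching of the two breaking bonds in the imaginary mode, N3-C4 makes up 39%.

Distances tell us only part of this, so we bring in the electrons. The charges are IAO charges and the bond orders are of Wiberg's kind, in the IAO basis, at B3LYP-D3(BJ)/def2-SVP. The bond order of N3-C4 at the transition state, 0.24, and that of C4-C7, 0.24, are about the same. Around the ring we read a bond order of 1.74 for N3-C5 at the transition state, a bond order of 1.47 for C7-C1 and a bond order of 1.13 for C1-C5. The departing fragment has a bond order of 2.39 for C4-O6.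

Let us also look at the departing carbon, setting 0.37 e on C4 at the reactant end of the path beside 0.21 e on C4 at the transition state. Its neighbour in the ring gives us 0.31 e on C7 at the reactant end of the path and 0.43 e on C7 at the transition state.

How far along the path does all this put us? N3-C4 has made 81% of its change in bond order, and C4-C7 has made 73% of its change in bond order. By this measure, the forecast that C4-C7 would give way first does not hold. The two breaking bonds have made 77% of their change in bond order on average. The blind forecast that the transition state would be central does not hold: the saddle point is late.

That leaves the energy, and we fix our terms for it now: barriers are counted from the minimum at the reactant end of the path; unless something else is named they are given in electronic energy, in the gas phase, at ωB97M-V/def2-TZVP//B3LYP-D3(BJ)/def2-SVP. For the step as a whole, the calculation has a reaction energy in electronic energy between the minima at the two ends of the path at ωB97M-V/def2-TZVP//B3LYP-D3(BJ)/def2-SVP in the gas phase that comes to 30.2 kcal/mol. At this level, the step is further uphill than the forecaster expected.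

We can also wrap the structures in a continuum and see what the climb does. Going from the gas phase to the SMD (solvation model based on density) continuum model of toluene at B3LYP-D3(BJ)/def2-SVP, in electronic energy, raises the barrier, counted from the reactant at its lowest located minimum, by 3.7 kcal/mol. Going from the gas phase to the SMD (solvation model based on density) continuum model of acetonitrile at B3LYP-D3(BJ)/def2-SVP, in electronic energy, raises the barrier, counted from the reactant at its lowest located minimum, by 6.2 kcal/mol.

Last comes the climb itself, across the functionals on our list. Keeping the structures of the saddle point and of the minima on both sides as B3LYP-D3(BJ)/def2-SVP gave them, the barrier in electronic energy above the minimum at the reactant end of the path in the gas phase is 47.3 kcal/mol at B3LYP-D3(BJ)/def2-SVP, 45.3 kcal/mol at B3LYP-D3(BJ)/6-31G(d), 45.2 kcal/mol at M06-2X/def2-TZVP, 55.7 kcal/mol at PBE0-D3(BJ)/def2-SVP and 44.1 kcal/mol at ωB97M-V/def2-TZVP. The blind forecast of 34.0 kcal/mol for the barrier in electronic energy above the minimum at the reactant end of the path at ωB97M-V/def2-TZVP//B3LYP-D3(BJ)/def2-SVP in the gas phase came out 10.1 kcal/mol too low.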